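In `Fc1cccc(/[CH:3]=[CH:4]/[O:8][CH2:2][CH:7]=[CH2:6])c1` an oxygen atom, O8, links a vinyl unit to an allyl unit. On the vinyl side, C4 is bonded to O8 and C3 carries the fluorophenyl ring, with the fluorine meta to the point of attachment. On the allyl side, the methylene C2 is bonded to O8, and C7 and the terminal methylene C6 bear only hydrogen. To reach `Fc1cccc([C@H:3]([CH2:6][CH:7]=[CH2:2])[CH:4]=[O:8])c1`, C3-C6 forms and O8-C2 breaks. C4-O8 rises to a double bond and so does C2-C7, whereas C3-C4 drops to a single bond and so does C7-C6. C3 ends as a stereocentre that bears the aryl ring, the allyl chain and the aldehyde group. At the transition state the reacting atoms form a ring of six atoms, in a chair shape.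

The forecaster reasoned that conjugation of the aryl ring with the enol ether double bond would stabilise the starting material and so raise the barrier. It thought that the ring could also stabilise character developing at C3 on the way up, which would partly compensate. The forecaster judged the remote fluorine to be close to neutral, and it expected no further push from the unsubstituted allyl side. For the reaction energy, the forecaster argued that gaining a carbonyl group should pay clearly. It expected the lost conjugation of ring and alkene to take some of that back.

Any height quoted for this saddle point needs its convention spelled out: the level is ωB97M-V/def2-TZVP//B3LYP-D3(BJ)/def2-SVP in the gas phase and the energies are given in electronic energy, unless something else is named; a barrier is counted from the reactant at its lowest located minimum. On that footing the rearrangement has a 31.7 kcal/mol barrier in electronic energy above the reactant at its lowest located minimum at ωB97M-V/def2-TZVP//B3LYP-D3(BJ)/def2-SVP in the gas phase. As to this height, the blind forecast of 29.0 kcal/mol for the barrier in electronic energy above the reactant at its lowest located minimum at ωB97M-V/def2-TZVP//B3LYP-D3(BJ)/def2-SVP in the gas phase was 2.7 kcal/mol too low. The product side lies at a -15.7 kcal/mol reaction energy in electronic energy between the separate, relaxed molecules of the two sides at ωB97M-V/def2-TZVP//B3LYP-D3(BJ)/def2-SVP in the gas phase. The blind forecast of -16.0 kcal/mol for the reaction energy in electronic energy between the separate, relaxed molecules of the two sides at ωB97M-V/def2-TZVP//B3LYP-D3(BJ)/def2-SVP in the gas phase was 0.3 kcal/mol too low, which counts as a hit.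

The starting point of the count is one thing that can be varied. Following the path back from the saddle point leads to a minimum of its own, and counting from it yields a 30.4 kcal/mol barrier in electronic energy above the minimum at the reactant end of the path at ωB97M-V/def2-TZVP//B3LYP-D3(BJ)/def2-SVP in the gas phase.

The level of theory is the other. With the geometries left untouched, keeping the structures of the saddle point and of the minima on both sides as B3LYP-D3(BJ)/def2-SVP gave them, the barrier in electronic energy above the reactant at its lowest located minimum in the gas phase is 26.9 kcal/mol at B3LYP-D3(BJ)/def2-SVP, 24.4 kcal/mol at B3LYP-D3(BJ)/6-31G(d), 28.0 kcal/mol at PBE0-D3(BJ)/def2-TZVP, 30.6 kcal/mol at ωB97X-D/6-311+G(d,p) and 31.7 kcal/mol at ωB97M-V/def2-TZVP. Set against the level of the geometry itself, going from B3LYP-D3(BJ)/def2-SVP to B3LYP-D3(BJ)/6-31G(d)//B3LYP-D3(BJ)/def2-SVP, in electronic energy in the gas phase, lowers the barrier, counted from the reactant at its lowest located minimum, by 2.4 kcal/mol. In the same comparison, going from B3LYP-D3(BJ)/def2-SVP to PBE0-D3(BJ)/def2-TZVP//B3LYP-D3(BJ)/def2-SVP, in electronic energy in the gas phase, raises the barrier, counted from the reactant at its lowest located minimum, by 1.2 kcal/mol. Finally, going from B3LYP-D3(BJ)/def2-SVP to ωB97X-D/6-311+G(d,p)//B3LYP-D3(BJ)/def2-SVP, in electronic energy in the gas phase, raises the barrier, counted from the reactant at its lowest located minimum, by 3.7 kcal/mol.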